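The step is drawn as `C[C:8](/[CH:9]=[CH:2]/CCCC[CH:6]=[CH2:7])=[CH2:4]>>C[C:8]1=[CH:9][C@@H:2]2CCCC[C@H:6]2[CH2:7][CH2:4]1`. C8 carries a methyl group and stands between C4, a methylene end, and C9. C2 carries a chain of four methylene groups, and that chain ends at C6. C6 is doubly bonded to C7, a second methylene end. The step drawn here, read from left to right, is an intramolecular Diels-Alder reaction. Two bonds form, C2-C6 and C4-C7. C8-C4 drops to a single bond, C2-C9 drops to a single bond, C6-C7 drops to a single bond, and C9-C8 rises to a double bond. The product as drawn holds two fused six-membered rings. At the saddle point the ring fusion is trans.

How high is the barrier of this step? What becomes of that number when the kind of energy changes, when the level changes, and when a solvent model enters? Where does the step lead?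

In what follows, the level is ωB97M-V/def2-TZVP//B3LYP-D3(BJ)/def2-SVP in the gas phase, the energies are given in electronic energy and a barrier is counted from the reactant at its lowest located minimum, unless something else is named. On that basis the calculation gives a barrier of 27.8 kcal/mol above the reactant at its lowest located minimum, in electronic energy at ωB97M-V/def2-TZVP//B3LYP-D3(BJ)/def2-SVP in the gas phase.

Zero-point energy comes in next, and the saddle point then has a barrier of 28.4 kcal/mol above the reactant at its lowest located minimum, in electronic energy with zero-point energy at ωB97M-V/def2-TZVP//B3LYP-D3(BJ)/def2-SVP in the gas phase. The barrier, counted from the reactant at its lowest located minimum, moves by 0.6 kcal/mol when electronic energy with zero-point energy takes the place of electronic energy at B3LYP-D3(BJ)/def2-SVP in the gas phase: the two values count as about the same. The enthalpy of activation is the enthalpy of the transition state minus that of the reactant, each being the electronic energy corrected for zero-point energy, thermal energy and the pressure-volume term. For this step the enthalpy brings a barrier of 27.1 kcal/mol above the reactant at its lowest located minimum, in enthalpy at ωB97M-V/def2-TZVP//B3LYP-D3(BJ)/def2-SVP in the gas phase. The barrier, counted from the reactant at its lowest located minimum, moves by 0.7 kcal/mol when enthalpy takes the place of electronic energy at B3LYP-D3(BJ)/def2-SVP in the gas phase: the two values count as about the same.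

Free energy is the next kind, and with harmonic modes the step has a barrier of 31.7 kcal/mol above the reactant at its lowest located minimum, in free energy (harmonic, 1 atm) at ωB97M-V/def2-TZVP//B3LYP-D3(BJ)/def2-SVP in the gas phase. The barrier, counted from the reactant at its lowest located minimum, rises by 3.9 kcal/mol when free energy (harmonic, 1 atm) takes the place of electronic energy at B3LYP-D3(BJ)/def2-SVP in the gas phase. The treatment of the low modes then leaves a barrier of 30.6 kcal/mol above the reactant at its lowest located minimum, in free energy (low modes after Grimme, 1 atm) at ωB97M-V/def2-TZVP//B3LYP-D3(BJ)/def2-SVP in the gas phase. The barrier, counted from the reactant at its lowest located minimum, rises by 2.8 kcal/mol when free energy (low modes after Grimme, 1 atm) takes the place of electronic energy at B3LYP-D3(BJ)/def2-SVP in the gas phase. The standard state is the final variable of this kind: the harmonic treatment has a barrier of 31.7 kcal/mol above the reactant at its lowest located minimum, in free energy (harmonic, 1 M) at ωB97M-V/def2-TZVP//B3LYP-D3(BJ)/def2-SVP in the gas phase, and the low-mode treatment has a barrier of 30.6 kcal/mol above the reactant at its lowest located minimum, in free energy (low modes after Grimme, 1 M) at ωB97M-V/def2-TZVP//B3LYP-D3(BJ)/def2-SVP in the gas phase.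

The discussion now returns to electronic energy and keeps the geometries while the method changes. Level after level on the same structures (the saddle point and the minima on both sides, from B3LYP-D3(BJ)/def2-SVP), the barrier in electronic energy above the reactant at its lowest located minimum in the gas phase reads 21.5 kcal/mol at B3LYP-D3(BJ)/def2-SVP, 22.3 kcal/mol at PBE0-D3(BJ)/def2-TZVP, 27.6 kcal/mol at ωB97X-D/6-311+G(d,p) and 27.8 kcal/mol at ωB97M-V/def2-TZVP. Measured against the level of the geometry, in electronic energy in the gas phase, the change from B3LYP-D3(BJ)/def2-SVP to PBE0-D3(BJ)/def2-TZVP//B3LYP-D3(BJ)/def2-SVP moves the barrier, counted from the reactant at its lowest located minimum, by 0.8 kcal/mol: the two values count as about the same. In the same comparison, in electronic energy in the gas phase, the change from B3LYP-D3(BJ)/def2-SVP to ωB97X-D/6-311+G(d,p)//B3LYP-D3(BJ)/def2-SVP raises the barrier, counted from the reactant at its lowest located minimum, by 6.1 kcal/mol.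

Continuum models of two solvents come at the end of this survey. Going from the gas phase to a conductor-like polarizable continuum model of acetonitrile at B3LYP-D3(BJ)/def2-SVP, in electronic energy, moves the barrier, counted from the reactant at its lowest located minimum, by 1.0 kcal/mol: the two values count as about the same. Next, going from the gas phase to the SMD (solvation model based on density) continuum model of acetonitrile at B3LYP-D3(BJ)/def2-SVP, in electronic energy, moves the barrier, counted from the reactant at its lowest located minimum, by 0.5 kcal/mol: the two values count as about the same. For the second solvent, going from the gas phase to a conductor-like polarizable continuum model of toluene at B3LYP-D3(BJ)/def2-SVP, in electronic energy, moves the barrier, counted from the reactant at its lowest located minimum, by 0.6 kcal/mol: the two values count as about the same. Finally, going from the gas phase to the SMD (solvation model based on density) continuum model of toluene at B3LYP-D3(BJ)/def2-SVP, in electronic energy, moves the barrier, counted from the reactant at its lowest located minimum, by 0.2 kcal/mol: the two values count as about the same.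

The step has a -46.7 kcal/mol reaction energy between the minima at the two ends of the path, in electronic energy at B3LYP-D3(BJ)/def2-SVP in the gas phase. It has a -47.8 kcal/mol reaction energy between the minima at the two ends of the path, in electronic energy at ωB97M-V/def2-TZVP//B3LYP-D3(BJ)/def2-SVP in the gas phase.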